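We put the step on the board: `[RhH:5]<-1(<-[CH:3]([C@]2(C[C@H]3NC(C(C)=C3C[C@@H]2C(C(OC)=O)=C)=O)C)=[CH2:4]1)(<-[C-]#[O+])(<-[P:2](C)(c1ccccc1)C)<-[C-]#[O+]>>[Rh:5](<-[C-]#[O+])(<-[C-]#[O+])(<-[P:2](C)(c1ccccc1)C)[C@H:3]([CH3:4])[C@@]1([C@H](CC2[C@H](NC(C=2C)=O)C1)C(=C)C(=O)OC)C`. We begin at the methyl ester, step onto the carbon bearing its terminal methylene, and enter a carbocycle at a ring methine. Around that ring we pass a methylene, the fused unsaturated lactam with its methyl and its nitrogen, and another methylene, and we reach a quaternary ring carbon carrying a methyl group. That quaternary carbon holds C3, and C3-C4 is the terminal alkene lying side-on at Rh5, with H5 on the metal as well. At the start Rh5 holds dimethylphenylphosphine and two carbon monoxide ligands. In kind, the step is an insertion of an alkene into a rhodium-hydrogen bond that gives the branched alkyl. By the drawing, C4-H5 forms, and Rh5-H5 and Rh5-C4 break. The alkene starts turned across the bond from Rh5 to H5 and must line up on the way. OrbMol v2 (a neural network potential) yielded geometries and energies.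

The forecaster saw the kind of step, the drawing and a short note on the start, and no number. It read the start as a rhodium hydride with a filled valence shell and the end as an alkyl short of one, perhaps helped by a neighbouring bond from carbon to hydrogen leaning on the metal. It reasoned that the carbonyls, as strong acceptors, made the alkene electrophilic and the passage of hydride to terminal C4 easy, and it charged the turn of the alkene to the barrier. It then added a surcharge for the quaternary ring carbon on C3, which the branched outcome pushes towards the metal among the phosphine and carbonyls. It weighed the new bonds to hydrogen and to the alkyl against the lost hydride bond, the lost pi bond and its donation, and it judged a hindered secondary alkyl weakly held, which made the step mildly uphill. It concluded that an uphill step pointed to a somewhat late saddle, yet it kept H5 near the metal with C4-H5 still long, as hydride transfers of this kind leave the bond to the metal almost intact.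

Now we open the calculation. OrbMol v2 was fitted to ωB97M-V/def2-TZVPD, and a small network trained at that level on like steps corrected the electronic energies. The electronic energies include no zero-point energy, while a hydrogen moves in this step. Counting starts at the starting form, in gas-phase electronic energy. We find a saddle point 17.9 kcal/mol above the start. The barrier comes from one initial conformer. For the barrier the guess was 14.0 kcal/mol, 3.9 kcal/mol too low. Counted from the start, the final form is 2.4 kcal/mol lower. The guess for the end minus the start, 5.0 kcal/mol, proved 7.4 kcal/mol too high.

Next we put the ruler on the moving hydrogen. C4-H5 is 1.59 Å in the transition state and 1.09 Å in the product form. On C4-H5 at the saddle point the forecaster named 1.68 Å, which is 0.09 Å too long. Rh5-H5 is 1.56 Å in the reactant form and 1.62 Å at the saddle. The forecast of 1.63 Å for Rh5-H5 at the saddle point lay 0.01 Å too long. Now we turn to the carbons at the metal. Rh5-C4 is 2.23 Å at the saddle point, and Rh5-C3 is 2.13 Å in the transition state. C3-C4 moves from 1.40 Å through 1.44 Å in the transition state to 1.53 Å. The angle C3-Rh5-H5 measures 76° at the transition state, and at the saddle point the angle Rh5-H5-C4 comes to 88°. Rh5-P2 moves from 2.36 Å in the reactant form to 2.33 Å at the transition state. We finish by marking the edges of the board. Forms with the ligands rearranged were not computed. Just this step of the cycle was computed.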